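A: On the left of `F[C:5]1=[CH:3][C:7](=[O:10])[C:9](=[O:6])[O:4]1>>F[C:5]([CH:3]=[C:7]=[O:10])=[O:4].[C-:9]#[O+:6]` stands a ring of five atoms. Fluorine sits on C5, and C5 also carries the ring oxygen O4. C5 is double-bonded to C3, which bears the only hydrogen of the molecule. C3 is joined to C7, a carbonyl carbon with O10, and C7 is joined to C9, a second carbonyl carbon with O6. C9 is bonded to O4 in the ring.

B: So two carbonyl groups stand side by side, and the second of them sits on the ring oxygen. What has to change on the way to the right-hand side?

A: Two bonds break, O4-C9 and C9-C7. That sets C9 free with O6 as `[C-:9]#[O+:6]`, and the remaining chain is `[O:10]=[C:7]=[CH:3][C:5](=[O:4])F`. O4-C5 rises to a double bond, and so does C7-C3. C3-C5 drops to a single bond. C9-O6 rises to a triple bond. As drawn, from left to right, this step is a loss of carbon monoxide from a furan-2,3-dione to an alpha-oxoketene.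

B: How high is the saddle point of this step? How far does that number differ from level to level? And how do the two sides of the reaction compare in energy?

A: The saddle point and the minima on both sides were optimised at B3LYP-D3(BJ)/def2-SVP. The other three levels are single points on those geometries.

B: So every atom stays where the optimisation put it, and only the level of the energy is new.

A: Yes. Unless something else is named, an energy here is an electronic energy at B3LYP-D3(BJ)/def2-SVP in the gas phase, and a barrier is counted from the reactant at its lowest located minimum.

B: What does the change to PBE0-D3(BJ)/def2-TZVP do to the barrier?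

A: In electronic energy in the gas phase, the change from B3LYP-D3(BJ)/def2-SVP to PBE0-D3(BJ)/def2-TZVP//B3LYP-D3(BJ)/def2-SVP raises the barrier, counted from the reactant at its lowest located minimum, by 2.7 kcal/mol.

B: And the change to ωB97M-V/def2-TZVP?

A: In electronic energy in the gas phase, the change from B3LYP-D3(BJ)/def2-SVP to ωB97M-V/def2-TZVP//B3LYP-D3(BJ)/def2-SVP moves the barrier, counted from the reactant at its lowest located minimum, by 0.4 kcal/mol, which counts as about the same.

B: And the last of the three?

A: In electronic energy in the gas phase, the change from B3LYP-D3(BJ)/def2-SVP to ωB97X-D/def2-TZVP//B3LYP-D3(BJ)/def2-SVP moves the barrier, counted from the reactant at its lowest located minimum, by 0.9 kcal/mol, which counts as about the same.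

B: Those are the shifts. What are the barriers themselves, in the same order of levels?

A: Keeping the structures of the saddle point and of the minima on both sides as B3LYP-D3(BJ)/def2-SVP gave them, the barrier in electronic energy above the reactant at its lowest located minimum in the gas phase is 14.6 kcal/mol at B3LYP-D3(BJ)/def2-SVP, 17.4 kcal/mol at PBE0-D3(BJ)/def2-TZVP, 14.2 kcal/mol at ωB97M-V/def2-TZVP and 15.6 kcal/mol at ωB97X-D/def2-TZVP.

B: Now the two sides of the step. What separates the ring from its two fragments?

A: The calculation starts from a reaction energy in electronic energy between the separate, relaxed molecules of the two sides at B3LYP-D3(BJ)/def2-SVP in the gas phase that comes to 4.8 kcal/mol. The first of the single points brings a reaction energy in electronic energy between the separate, relaxed molecules of the two sides at PBE0-D3(BJ)/def2-TZVP//B3LYP-D3(BJ)/def2-SVP in the gas phase that comes to 8.2 kcal/mol. Then comes a reaction energy in electronic energy between the separate, relaxed molecules of the two sides at ωB97M-V/def2-TZVP//B3LYP-D3(BJ)/def2-SVP in the gas phase that comes to -2.0 kcal/mol. The last entry is a reaction energy in electronic energy between the separate, relaxed molecules of the two sides at ωB97X-D/def2-TZVP//B3LYP-D3(BJ)/def2-SVP in the gas phase that comes to 0.1 kcal/mol.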